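`CN(C)C(=O)[C:9]1=[CH:1][CH:6]=[CH:4][C@H:7]1[SiH:3](C)C`

Notes to self, ring with the amide. C9 carries the dimethylamide group and is drawn double to C1. C7, its neighbour in the five-membered ring, is the one saturated ring carbon, and it bears a hydrogen and the dimethylsilyl group through Si3. The step as drawn: `CN(C)C(=O)[C:9]1=[CH:1][CH:6]=[CH:4][C@H:7]1[SiH:3](C)C>>CN(C)C(=O)[C@:9]1([SiH:3](C)C)[CH:1]=[CH:6][CH:4]=[CH:7]1`.

The step drawn here, read from left to right, is a [1,5]-sigmatropic shift of a silyl group around a cyclopentadiene ring.

Reading the two sides against each other: Si3-C9 forms and Si3-C7 breaks. C7-C4 and C1-C6 each rise to a double bond, while C9-C1 and C6-C4 each drop to a single bond. On the right, C9 carries both the amide group and Si3, and C7 keeps its hydrogen.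

Now what the forecaster made of these structures. The forecaster pictured one concerted stage with silicon bridging the two ring carbons. The forecaster reasoned that large and polarizable silicon would tolerate that bridging well. The forecaster expected a moderate barrier from this. The forecaster expected the breaking of the bond to C7 to lead the making of the bond to C9. The forecaster reasoned that a silyl group on a quaternary carbon next to the amide would make the product less stable than the reactant. It concluded that this would push the transition state late.

Now the path itself. Unless something else is named, an energy here is an electronic energy at B3LYP-D3(BJ)/def2-SVP in the gas phase, and a barrier is counted from the minimum at the reactant end of the path. By bond order is meant the Wiberg bond order in the IAO basis, by charge the IAO charge.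

Keep an eye on Si3 and its two carbons, C7 and C9: 3% into the stretch of the path in which the bonds change, the electronic energy at B3LYP-D3(BJ)/def2-SVP in the gas phase stands at 6.7 kcal/mol above the minimum at the reactant end of the path; Si3-C9 is 2.67 Å long (bond order 0.05), Si3-C7 is 1.99 Å long (0.70).

Where does the transition state lie? The transition state comes at 50% of the stretch of the path in which the bonds change. The blind forecast that the transition state would be late does not hold: judged by how far the bond changes have come, the transition state is central.

Back to Si3 at that spot: 50% into the stretch of the path in which the bonds change, the electronic energy at B3LYP-D3(BJ)/def2-SVP in the gas phase stands at 16.1 kcal/mol above the minimum at the reactant end of the path; Si3-C9 is 2.25 Å long (bond order 0.34), Si3-C7 is 2.22 Å long (0.38).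

How high is the climb? The calculation puts it at a barrier in electronic energy above the minimum at the reactant end of the path at B3LYP-D3(BJ)/def2-SVP in the gas phase that comes to 16.1 kcal/mol, next to a barrier in electronic energy above the minimum at the reactant end of the path at ωB97M-V/def2-TZVP//B3LYP-D3(BJ)/def2-SVP in the gas phase that comes to 14.0 kcal/mol. The blind forecast of 17.0 kcal/mol for the barrier in electronic energy above the minimum at the reactant end of the path at B3LYP-D3(BJ)/def2-SVP in the gas phase came out 0.9 kcal/mol too high, which counts as a hit.

Do Si3-C7 and Si3-C9 change together or one after the other? Si3-C7 reaches half of its change at 49% of the stretch of the path in which the bonds change, and Si3-C9 reaches half of its change at 52% of that stretch. The blind forecast that Si3-C7 would change before Si3-C9 along the path does not hold: along the path Si3-C7 and Si3-C9 change together.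

As for the shape of the path, the forecast that the path would run in one stage holds: the path runs in one stage.

At 50% of the stretch of the path in which the bonds change the path is not yet at its end: the energy there lies 12.5 kcal/mol above the minimum at the product end of the path. The step comes with a reaction energy in electronic energy between the minima at the two ends of the path at B3LYP-D3(BJ)/def2-SVP in the gas phase that comes to 3.6 kcal/mol.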